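`C/[N+:1]([O-:5])=[CH:8]/c1ccc(Cl)cc1.CS[C:6]#[C:3]C`

How high is the barrier of this step, and how far does the number differ from one level of theory to the next?

Start with the ring of atoms in which the bonds change: at the saddle point, C8, N1, O5, C6 and C3 form a ring of five. Here is the reaction as drawn: `C/[N+:1]([O-:5])=[CH:8]/c1ccc(Cl)cc1.CS[C:6]#[C:3]C>>CS[C:6]1=[C:3](C)[C@H:8](c2ccc(Cl)cc2)[N:1](C)[O:5]1`. The step drawn here, read from left to right, is a 1,3-dipolar cycloaddition of a nitrone to an alkyne.

Read the left side atom by atom. N1 carries a positive formal charge, bears a methyl group, is double-bonded to C8 and is joined to O5, which carries the negative formal charge. C8 bears the chlorophenyl group. In the other molecule, C6 and C3 share a triple bond, with the methylthio group on C6 and a methyl group on C3. Two new bonds form, C8-C3 and O5-C6. C8-N1 drops to a single bond. C3-C6 is drawn triple on the left and double on the right.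

The saddle point and the minima on both sides were optimised at B3LYP-D3(BJ)/def2-SVP, and every other level here is a single point on those geometries. That leaves three questions open. How high is the saddle point above the two separated molecules? What number does each other level give? And how far does each of those numbers stand from that of the geometry's own level?

Here the level is B3LYP-D3(BJ)/def2-SVP in the gas phase, energies are told in electronic energy and a barrier is measured from the separated molecules, save where something else is named. For this step the calculation arrives at a barrier that comes to 11.3 kcal/mol in electronic energy above the separated molecules at B3LYP-D3(BJ)/def2-SVP in the gas phase. Taking the dispersion term away gives a barrier that comes to 22.2 kcal/mol in electronic energy above the separated molecules at B3LYP/def2-SVP//B3LYP-D3(BJ)/def2-SVP in the gas phase. Another functional, with dispersion term and the basis set of the optimisation, gives a barrier that comes to 10.4 kcal/mol in electronic energy above the separated molecules at PBE0-D3(BJ)/def2-SVP//B3LYP-D3(BJ)/def2-SVP in the gas phase. That functional with a change of basis set brings a barrier that comes to 15.2 kcal/mol in electronic energy above the separated molecules at PBE0-D3(BJ)/def2-TZVP//B3LYP-D3(BJ)/def2-SVP in the gas phase. The last level, with a functional and a basis set of its own, yields a barrier that comes to 16.0 kcal/mol in electronic energy above the separated molecules at M06-2X/6-311+G(d,p)//B3LYP-D3(BJ)/def2-SVP in the gas phase.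

Now the reaction energies, in the same order of levels. For the whole step, from the reactants to the product, the computed series opens with a -43.1 kcal/mol reaction energy in electronic energy between the separate, relaxed molecules of the two sides at B3LYP-D3(BJ)/def2-SVP in the gas phase. Next comes a -33.9 kcal/mol reaction energy in electronic energy between the separate, relaxed molecules of the two sides at B3LYP/def2-SVP//B3LYP-D3(BJ)/def2-SVP in the gas phase. The third entry is a -50.3 kcal/mol reaction energy in electronic energy between the separate, relaxed molecules of the two sides at PBE0-D3(BJ)/def2-SVP//B3LYP-D3(BJ)/def2-SVP in the gas phase. The fourth is a -44.4 kcal/mol reaction energy in electronic energy between the separate, relaxed molecules of the two sides at PBE0-D3(BJ)/def2-TZVP//B3LYP-D3(BJ)/def2-SVP in the gas phase. The series closes with a -44.9 kcal/mol reaction energy in electronic energy between the separate, relaxed molecules of the two sides at M06-2X/6-311+G(d,p)//B3LYP-D3(BJ)/def2-SVP in the gas phase.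

Back to the barrier, and to the third question. What does the dispersion term do here? At B3LYP-D3(BJ)/def2-SVP, in electronic energy, the D3(BJ) dispersion term lowers the barrier, counted from the separated molecules, by 10.9 kcal/mol. And the other functional on the basis set of the optimisation? With B3LYP-D3(BJ)/def2-SVP as the reference, PBE0-D3(BJ)/def2-SVP//B3LYP-D3(BJ)/def2-SVP moves the barrier, counted from the separated molecules, by no more than 0.9 kcal/mol, in electronic energy in the gas phase: the two values count as about the same. With the basis set changed? With B3LYP-D3(BJ)/def2-SVP as the reference, PBE0-D3(BJ)/def2-TZVP//B3LYP-D3(BJ)/def2-SVP gives a barrier, counted from the separated molecules, that is 3.9 kcal/mol higher, in electronic energy in the gas phase. And the last level? With B3LYP-D3(BJ)/def2-SVP as the reference, M06-2X/6-311+G(d,p)//B3LYP-D3(BJ)/def2-SVP gives a barrier, counted from the separated molecules, that is 4.7 kcal/mol higher, in electronic energy in the gas phase.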